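Here is today's step, and I want you to read it from left to right with me: `C[N:1]([NH:4]O)[CH:2](C)[CH:8]=O>>C/[N:1]=[CH:2]\C.O=[CH:8][NH:4]O`.

What comes to mind at the first look? The forecaster thought of a four-centre fragmentation, a thermal elimination passing through a four-membered ring of heavy atoms. The forecaster judged that such a process would normally be forbidden and very costly.

Now read the drawing for yourself. N1 carries a methyl group and is joined to C2 and N4. C2 carries a methyl group and the aldehyde carbon C8, and N4 carries a hydroxyl group. Follow the labels around: N4-C8 forms, C2-C8 breaks, N1-N4 breaks, and C2-N1 rises to a double bond. One molecule goes in and two come out, `C/C=N\C` and `O=CNO`.

What might make so costly a process bearable? The forecaster reasoned that the lone pairs on N1 and N4 would lend the step pseudopericyclic character, and it reasoned that the orbitals would then need no antarafacial twist. The forecaster concluded that the barrier should lie under the price of a purely homolytic cleavage of the carbon-carbon bond and over that of ordinary polar additions.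

And where on the path would the saddle point stand? The forecaster weighed the weak nitrogen-nitrogen bond and the carbon-carbon bond against a new carbon-nitrogen bond and a carbon-nitrogen pi bond, and it concluded that the transition state should sit near the middle of the path.

How long would the two old bonds be at that point? The forecaster expected C2-C8 to be the longer of the two. It reasoned that N1-N4 would be intrinsically weaker and would stretch somewhat less, though it would still be clearly broken.

Now open the calculation, and take the geometry to begin with. For the carbon-carbon bond, the optimised structures give a C2-C8 distance of 1.53 Å at the reactant end of the path and a C2-C8 distance of 1.78 Å at the transition state. The forecast of 2.05 Å for C2-C8 is 0.27 Å longer than the calculated value.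

Next comes the nitrogen-nitrogen bond, with an N1-N4 distance of 1.40 Å at the reactant end of the path and an N1-N4 distance of 2.06 Å at the transition state. The forecast of 1.90 Å for N1-N4 is 0.16 Å shorter than the calculated value.

What of the bond that forms? Here the calculation has an N4-C8 distance of 1.56 Å and an N4-C8 distance of 1.34 Å at the product end of the path.

Is this structure a true saddle point? It carries a single imaginary frequency of 540i cm-1. And which motion does that mode hold? Of the stretching of the three forming and breaking bonds in the imaginary mode, C2-C8 makes up 82%, and of the stretching of the three forming and breaking bonds in the imaginary mode, N1-N4 makes up 14%.

To go further you need the electronic picture, and a word on convention comes with it: charges are IAO charges and bond orders are Wiberg bond orders in the IAO basis, at B3LYP-D3(BJ)/def2-SVP. How far has each bond come? The saddle point carries a bond order of 0.83 for N4-C8 at the transition state, a bond order of 0.60 for C2-C8 and a bond order of 0.36 for N1-N4. Beside these stands a bond order of 1.24 for C2-N1.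

Now look at the two atoms of the forming bond. The calculation has N4 with a charge of -0.16 e at the reactant end of the path and N4 with a charge of -0.12 e at the transition state. On the other side of that bond you find C8 with a charge of 0.26 e at the reactant end of the path and C8 with a charge of 0.25 e at the transition state.

Put the bond orders on a common scale and you can read the progress of each bond. N4-C8 has made 63% of its change in bond order, while C2-C8 has made 38% of its change in bond order. N1-N4 has made 69% of its change in bond order. On average the three forming and breaking bonds stand at 56% of their change in bond order. The blind forecast that the transition state would be central holds: this is a central transition state.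

What about the sequence of events? Along the path N4-C8 changes before C2-C8, and along the path the bonds change in one stage.

That leaves the energy, and here is the convention for it: energies are given in electronic energy at ωB97M-V/def2-TZVP//B3LYP-D3(BJ)/def2-SVP in the gas phase, unless something else is named, and a barrier is counted from the minimum at the reactant end of the path. The step as a whole comes with a -18.1 kcal/mol reaction energy in electronic energy between the minima at the two ends of the path at ωB97M-V/def2-TZVP//B3LYP-D3(BJ)/def2-SVP in the gas phase.

And how high is the pass? In the calculation, keeping the structures of the saddle point and of the minima on both sides as B3LYP-D3(BJ)/def2-SVP gave them, the barrier in electronic energy above the minimum at the reactant end of the path in the gas phase is 55.8 kcal/mol at B3LYP-D3(BJ)/def2-SVP, 63.9 kcal/mol at M06-2X/def2-TZVP and 62.6 kcal/mol at ωB97M-V/def2-TZVP. The blind forecast of 36.0 kcal/mol for the barrier in electronic energy above the minimum at the reactant end of the path at ωB97M-V/def2-TZVP//B3LYP-D3(BJ)/def2-SVP in the gas phase lies 26.6 kcal/mol under the calculated value.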